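`CC(C)C[C:4]1=[CH:2][CH:7]=[CH:3][CH2:8][S:9]1`

S9-C8 is the bond to ask about in `CC(C)C[C:4]1=[CH:2][CH:7]=[CH:3][CH2:8][S:9]1>>CC(C)C[C:4](/[CH:2]=[CH:7]\[CH:3]=[CH2:8])=[S:9]`. As drawn, from left to right, this step is a six-electron ring opening of a 2H-thiopyran, in which the bond from sulfur to the saturated ring carbon breaks, to an open-chain thiocarbonyl compound with a cis middle double bond. The left-hand molecule is a six-membered ring of five carbons and one sulfur. S9 is bonded to C4 and to C8, C4 is double-bonded to C2, C2 is singly bonded to C7, C7 is double-bonded to C3, and C3 is singly bonded to C8. C4 carries an isobutyl group, attached through that group's methylene carbon, and bears no hydrogen. C2, C7 and C3 carry one hydrogen each, and C8 carries two. S9-C8 breaks, and no new bond forms between atoms that were apart. S9-C4 rises to a double bond, C2-C4 drops to a single bond, C7-C2 rises to a double bond, C3-C7 drops to a single bond, and C8-C3 rises to a double bond. The right-hand molecule is an open chain running S9, C4, C2, C7, C3, C8, with sulfur at one terminus and a methylene end at C8. Its atoms from C2 to C8 make up a diene, attached at C2 to the thiocarbonyl carbon C4. Electronic energies in the gas phase are used throughout; each reaction energy is taken between the reactant and the product, each at its lowest located minimum; only the level of the energy changes: the geometries are those of B3LYP-D3(BJ)/def2-SVP. From B3LYP-D3(BJ)/def2-SVP to ωB97M-V/def2-TZVP this step's reaction energy goes from 15.3 kcal/mol to 20.7 kcal/mol, a shift of +5.4 kcal/mol. Within the class, over 290 counted steps, the median shift is +5.6 kcal/mol, with eight of ten between +3.8 kcal/mol and +7.0 kcal/mol; among those counted, this step lies inside that span. With a further step of this class in hand, the class's rule gives its reaction energy at ωB97M-V/def2-TZVP as the one at B3LYP-D3(BJ)/def2-SVP plus 5.6 kcal/mol, with a margin of 1.8 kcal/mol, that span's farthest reach from its median; the margin tells how well the one level can stand in for the other in this class, not how accurate either is. On this step: 15.3 kcal/mol plus 5.6 kcal/mol gives 20.9 kcal/mol; the calculation at ωB97M-V/def2-TZVP has 20.7 kcal/mol; 0.2 kcal/mol apart, inside the margin.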